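`CC/[CH:5]=[CH:8]/[CH:7]=[CH2:1].Clc1ccccc1[CH:6]=[O:2]`

Both reactions start from the same diene, `CC/[CH:5]=[CH:8]/[CH:7]=[CH2:1]`, with an ethyl group on C5 and a bare methylene end at C1. Both partners are aldehydes, with carbon C6 doubly bonded to oxygen O2. The two ends of the diene join those two atoms, and a six-membered ring containing one oxygen closes. For the 2-chlorophenyl member the reaction as drawn is `CC/[CH:5]=[CH:8]/[CH:7]=[CH2:1].Clc1ccccc1[CH:6]=[O:2]>>CC[C@H:5]1[CH:8]=[CH:7][CH2:1][O:2][C@H:6]1c1ccccc1Cl`, and for the acetoxymethyl member it is `CC/[CH:5]=[CH:8]/[CH:7]=[CH2:1].CC(=O)OC[CH:6]=[O:2]>>CC[C@@H:5]1[CH:8]=[CH:7][CH2:1][O:2][C@@H:6]1COC(C)=O`. In each, C5-C6 forms and C1-O2 forms. C6-O2 drops to a single bond, C5-C8 and C7-C1 drop to single bonds, and C8-C7 rises to a double bond.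

The one thing swapped is the group on C6, as a look at the two aldehydes shows: `[O:2]=[CH:6]c1ccccc1Cl` and `CC(=O)OC[CH:6]=[O:2]`. In the 2-chlorophenyl member a ring carbon is bonded to C6, and the chlorine stands on the ring carbon next to it. In the acetoxymethyl member a methylene carbon is bonded to C6, and that carbon carries the ester oxygen. C6 is itself a reacting atom: C5-C6 forms there. The change therefore sits directly on an atom that picks up a new bond.

That leaves plain questions for anyone choosing between these two aldehydes. How high is the barrier in each case? How far has each new bond come at the transition state? What charge sits on the two aldehyde atoms? Where does the step end?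

Start with the barrier. What follows is electronic energy at ωB97M-V/def2-TZVP on geometries from B3LYP-D3(BJ)/def2-SVP in the gas phase, with each barrier counted from the separated molecules, wherever nothing else is named. For this swap of group, going from the 2-chlorophenyl member to the acetoxymethyl member lowers the barrier in electronic energy above the separated molecules at ωB97M-V/def2-TZVP//B3LYP-D3(BJ)/def2-SVP in the gas phase by 1.1 kcal/mol, from 24.9 kcal/mol to 23.8 kcal/mol.

Now the transition states. Each has the reacting atoms in a ring of six, and each is endo. The bond orders are of Wiberg's kind, in the IAO basis and the charges are IAO charges, at B3LYP-D3(BJ)/def2-SVP. The group sits on C6. The question goes to C5-C6 and to its partner, C1-O2: how far has each come? C1-O2 and C5-C6 are about equally far along at the transition state of the 2-chlorophenyl member. Across the pair, the two members are about the same in the mean share of their change in bond order that the two forming bonds have made, the charge on C5, the charge on C1 and the synchronicity, all at the transition state. As for the place of the saddle point along the path, the transition state is central in both members.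

Next, the aldehyde atoms themselves. The calculation has C6 with a charge of 0.13 e at the transition state of the 2-chlorophenyl member, beside C6 with a charge of 0.15 e at the transition state of the acetoxymethyl member. At the oxygen end, the charge on O2 at the transition state of the acetoxymethyl member, -0.45 e, is more negative than that at the transition state of the 2-chlorophenyl member, -0.42 e.

Then the end of the step, with the ring closed. The reaction energy in electronic energy between the separate, relaxed molecules of the two sides at ωB97M-V/def2-TZVP//B3LYP-D3(BJ)/def2-SVP in the gas phase for the 2-chlorophenyl member, -25.3 kcal/mol, and that for the acetoxymethyl member, -25.8 kcal/mol, are about the same.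

On the barrier once more, the barrier in electronic energy above the separated molecules at B3LYP-D3(BJ)/def2-SVP in the gas phase for the acetoxymethyl member, 17.8 kcal/mol, is lower than that for the 2-chlorophenyl member, 19.0 kcal/mol.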